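`O=C(C(F)(F)F)[C:5]#[N+:4][S-:1].CC(C)(C)[C:7]#[CH:6]`

Two bonds have to be made here, C5-C6 and S1-C7, and no drawn bond has to be broken outright. C5-N4 and C6-C7, each a triple bond as drawn, lose bond order and remain in the product as bonds of the ring. The whole change is written `O=C(C(F)(F)F)[C:5]#[N+:4][S-:1].CC(C)(C)[C:7]#[CH:6]>>CC(C)(C)[c:7]1[s:1][n:4][c:5](C(=O)C(F)(F)F)[cH:6]1`.

The sulfur-bearing reagent is `O=C(C#[N+][S-])C(F)(F)F`, labelled `O=C(C(F)(F)F)[C:5]#[N+:4][S-:1]`. Its reacting atoms form an open chain of three: C5 is triply bonded to N4, N4 is singly bonded to S1, and the formal charges stand as plus on N4 and minus on S1. C5 carries a trifluoroacetyl group, joined through the carbonyl carbon, and that carbonyl carbon bears the trifluoromethyl group. Neither N4 nor S1 carries a substituent.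

The other reagent is tert-butylacetylene, `C#CC(C)(C)C`, labelled `CC(C)(C)[C:7]#[CH:6]`. Its triple bond joins C6, which bears the one hydrogen, to C7, which bears the tert-butyl group through that group's quaternary carbon.

The product is `CC(C)(C)c1cc(C(=O)C(F)(F)F)ns1`, labelled `CC(C)(C)[c:7]1[s:1][n:4][c:5](C(=O)C(F)(F)F)[cH:6]1`. It is an isothiazole, a five-membered ring of one sulfur, one nitrogen and three carbons. Read round the ring from sulfur, the atoms run S1, N4, C5, C6, C7, and C7 is bonded back to S1. Sulfur and nitrogen remain bonded to each other, as they were in the chain. The trifluoroacetyl group stays on C5, the ring carbon next to N4, with its carbonyl and trifluoromethyl group drawn unchanged. The tert-butyl group stays on C7, the ring carbon next to S1. The hydrogen stays on C6, the ring carbon between the two substituted positions.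

41 reactions that we have computed ourselves make up a card of this reaction's class: each, as drawn, a 1,3-dipolar cycloaddition of a nitrile sulfide to an alkyne, each with a path that joins its two ends; all of them are computed here along the path that bonds the substituted carbon of the alkyne to the sulfur end of the dipole, and pair a nitrile sulfide with a terminal alkyne. The level is ωB97M-V/def2-TZVP//B3LYP-D3(BJ)/def2-SVP in the gas phase, the energies are electronic, and a barrier counts from the separated molecules. The card's barriers have a median of 8.4 kcal/mol; eight of ten lie between 5.6 kcal/mol and 11.5 kcal/mol. Tried on its own members, each left out in turn, the median of the others misses the calculated barrier by 1.9 kcal/mol on the mean; 44% of these estimates lie within two kcal/mol. This reaction's own estimate, made without it, is 8.5 kcal/mol. Computed for this reaction itself, the barrier is 5.6 kcal/mol. This barrier lies at the lower edge of the span in which eight of ten of the card's barriers lie. The estimate came out 2.9 kcal/mol too high, a miss larger than the card's mean error of 1.9 kcal/mol. At the saddle point, C5-C6 measures 2.16 Å to 2.36 Å in eight of ten of the card's reactions, 2.24 Å by the card's estimate and 2.13 Å in the calculation; S1-C7 measures 2.71 Å to 3.32 Å in eight of ten of the card's reactions, 2.84 Å by the card's estimate and 3.48 Å in the calculation. As judged by how far its bonds have changed, the saddle point is early.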